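`C1COC([C:4](=[O:9])/[CH:6]=[CH:3]\[O:5][SiH3:2])O1`

Which bonds change when this silyl enol ether reacts, and what can its barrier tell me about a further step of the same class?

Read the groups at the reacting atoms off the drawing: a silyl group on O5, a carbonyl oxygen O9 on C4, and a ring on C4: `C1COC([C:4](=[O:9])/[CH:6]=[CH:3]\[O:5][SiH3:2])O1>>C1COC(/[C:4]([O:9][SiH3:2])=[CH:6]/[CH:3]=[O:5])O1`. The step drawn here, read from left to right, is a 1,5-shift of a silyl group between the two oxygens of a silyl enol ether of a 1,3-dicarbonyl compound.

In the reactant, `[O:9]=[C:4](/[CH:6]=[CH:3]\[O:5][SiH3:2])C1OCCO1`, C4 is a ketone carbon that is also bonded to C6, while C6 and C3 share a double bond and each carries one hydrogen. The ring in the drawing has five members, two of them oxygens, and it is joined through the carbon that lies between those oxygens. The silicon, Si2, carries three hydrogens. O9-Si2 forms and O5-Si2 breaks: Si2 passes from O5 to O9. C3-O5 rises to a double bond and C6-C3 drops to a single bond. C4-C6 rises to a double bond and O9-C4 drops to a single bond. The product, `[O:5]=[CH:3]/[CH:6]=[C:4](\[O:9][SiH3:2])C1OCCO1`, has an aldehyde at C3, with O5 as its carbonyl oxygen, and a silyl enol ether at C4, with the silyl group on O9.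

Every structure stays as optimised in the gas phase; a solvent model changes the energy alone; every barrier here is an electronic energy at B3LYP-D3(BJ)/def2-SVP; as its zero a barrier has the reactant at its lowest located minimum. This step's barrier stands at 4.3 kcal/mol in a conductor-like polarizable continuum model of acetonitrile and at 3.9 kcal/mol in the SMD (solvation model based on density) continuum model of acetonitrile, a shift of -0.4 kcal/mol with the change of model. Among the steps counted for the class, 171 in all, the shifts centre on a median of -0.2 kcal/mol, with eight of ten inside -0.3 kcal/mol to -0.2 kcal/mol; this step is one of the counted; it lies below that span. When a further step of the class is taken up, to get the barrier in the SMD model of acetonitrile, take 0.2 kcal/mol off the one in the conductor-like model of acetonitrile; the margin that goes with the estimate is 0.1 kcal/mol (so far does the span reach from its median); that margin is on the change of model alone. Carried out on this step, the rule gives 4.3 kcal/mol less 0.2 kcal/mol, that is 4.1 kcal/mol; computed in the SMD model of acetonitrile, the barrier is 3.9 kcal/mol, a distance of 0.2 kcal/mol, outside the margin; had nothing been taken off, 0.4 kcal/mol would lie between the two.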